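`C[N:2]=[C:4]=NCC#N.C[C:5](=[O:7])[OH:9]`

How high is the price of moving H9 from O9 to N2 and of joining O7 to C4? Begin with what is drawn: `C[N:2]=[C:4]=NCC#N.C[C:5](=[O:7])[OH:9]>>C[NH:2]/[C:4](=N/CC#N)[O:7][C:5](C)=[O:9]`. As drawn, from left to right, this step is an addition of a carboxylic acid to a carbodiimide over a ring of six, giving the O-acylisourea. Partner A is `C[N:2]=[C:4]=NCC#N`, which bears N2 and C4, and partner B is `C[C:5](=[O:7])[OH:9]`, which bears C5, O7, H9 and O9.

Read off the structures, two bonds form, N2-H9 and C4-O7, and one breaks, O9-H9. N2 carries a methyl group. C4 stands between N2 and a second nitrogen, whose methylene group bears the cyano group. C5 carries a methyl group and both oxygens. O7 is drawn doubly bound to C5 on the left and singly bound on the right, and O9 the reverse. So O7-C5 drops to a single bond, C5-O9 rises to a double bond, and N2-C4 drops to a single bond.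

A sceptic first asks which pairing of filled and empty orbitals is the narrower one. In the calculation, the gap from the HOMO of partner B to the LUMO of partner A at B3LYP-D3(BJ)/def2-SVP, 7.7 eV, is larger than the gap from the HOMO of partner A to the LUMO of partner B at B3LYP-D3(BJ)/def2-SVP, 7.4 eV.

Now the saddle point: how long are the three bonds there? The optimised structure has lengths of 1.23 Å for N2-H9 and 2.01 Å for C4-O7 and 1.26 Å for O9-H9 at the transition state, and it shows a single imaginary frequency of 999i cm-1. The ends of the path give the yardstick, with O9-H9 measuring 0.99 Å at the reactant end of the path, then N2-H9 measuring 1.02 Å at the product end of the path and C4-O7 measuring 1.39 Å.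

Lengths alone leave open how far each bond has come. By bond order is meant the Wiberg bond order in the IAO basis, by charge the IAO charge, at B3LYP-D3(BJ)/def2-SVP. C4-O7 has covered 30% of the way to its product bond order at the transition state. N2-H9 is further along than C4-O7 at the transition state.

Do the two bonds to H9 move as a pair? Along the path O9-H9 and N2-H9 change together, and O9-H9 and N2-H9 are about equally far along at the transition state.

What is moving in the mode that crosses the saddle? Of the stretching of the three forming and breaking bonds in the imaginary mode, O9-H9 makes up 53%, and of the stretching of the three forming and breaking bonds in the imaginary mode, C4-O7 makes up 2%.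

What of C4, the atom that O7 has to reach: does its charge stay put? Beside 0.35 e on C4 at the reactant end of the path stands 0.41 e on C4 at the transition state.

Where between the two ends does the saddle point lie? The saddle point is central, with a synchronicity of 0.84 at the transition state. How many stages does the path have? Along the path the bonds change in one stage.

Only now comes the price itself. The setting, unless another is named: free energy (harmonic, 1 atm), B3LYP-D3(BJ)/def2-TZVP//B3LYP-D3(BJ)/def2-SVP, the gas phase; a barrier is measured from the complex of the two partners. The calculation gives a barrier in free energy (harmonic, 1 atm) above the complex of the two partners at B3LYP-D3(BJ)/def2-TZVP//B3LYP-D3(BJ)/def2-SVP in the gas phase that comes to 15.8 kcal/mol.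

Where does the step end? Its end lies at a -3.3 kcal/mol reaction energy in free energy (harmonic, 1 atm) between the minima at the two ends of the path at B3LYP-D3(BJ)/def2-TZVP//B3LYP-D3(BJ)/def2-SVP in the gas phase.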